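`C[N@H+:8](c1cccc(Cl)c1)[BH3-:4].C[CH:9]=[O:3]`

Notes to self on this step, reading the structures before touching any numbers. Start at N8: it carries a methyl group, an aryl ring with a chlorine on it, the hydrogen H8 and the boron B4. That is four substituents on nitrogen, and the drawing gives N8 a formal positive charge. B4 carries the formal negative charge and three hydrogens, and H4 is one of them. The other partner is a small aldehyde: C9 bears a methyl group and one hydrogen and is double-bonded to O3, and O3 has no hydrogen at all.

Written out with labels, the step is `C[N@H+:8](c1cccc(Cl)c1)[BH3-:4].C[CH:9]=[O:3]>>C[N:8](c1cccc(Cl)c1)[BH2:4].C[CH2:9][OH:3]`. The step drawn here, read from left to right, is a transfer of two hydrogens from an amine borane to a carbonyl group.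

Now compare the two sides atom by atom. H8 sits on N8 on the left and on O3 on the right. H4 sits on B4 on the left and on C9 on the right. So H8-O3 and H4-C9 form, H8-N8 and B4-H4 break, and C9-O3 drops to a single bond. On the right, N8 keeps its methyl group and its aryl ring, B4 keeps two hydrogens, and the formal charges on both atoms are gone. The carbonyl partner has become ethanol.

Conventions for my later self: energies are given in electronic energy at B3LYP-D3(BJ)/def2-SVP in the gas phase and a barrier is counted from the complex of the two partners, unless something else is named. Also, the charges are IAO charges and the bond orders are of Wiberg's kind, in the IAO basis.

Take the four bonds around H8 and H4 on the climb. 24% of the way along the stretch of the path in which the bonds change, the electronic energy at B3LYP-D3(BJ)/def2-SVP in the gas phase lies 9.9 kcal/mol above the complex of the two partners; H8-O3 measures 1.52 Å (bond order 0.16), H4-C9 measures 1.69 Å (0.18), H8-N8 measures 1.05 Å (0.72), B4-H4 measures 1.26 Å (0.76).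

Where does the transition state lie? The transition state lies at 39% of the stretch of the path in which the bonds change.

How far have the bond changes come there? Judged by how far the bond changes have come at the transition state, 38% on average (under 40% early, over 60% late), the transition state is early; the per cent of the stretch says where it lies on the way, which is another measure.

How high is this saddle point? The path has a barrier that comes to 12.3 kcal/mol above the complex of the two partners, in electronic energy at B3LYP-D3(BJ)/def2-SVP in the gas phase. Beside it stands a barrier that comes to 16.3 kcal/mol above the complex of the two partners, in electronic energy at ωB97M-V/def2-TZVP//B3LYP-D3(BJ)/def2-SVP in the gas phase.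

Do H8-O3 and H8-N8 change together or one after the other? Along the path H8-O3 and H8-N8 change together, and H8-O3 and H8-N8 are about equally far along at the transition state.

And how do the two bonds at H4 stand against each other? B4-H4 and H4-C9 are about equally far along at the transition state.

What about the bonds at H4 against those at H8? At the transition state, B4-H4 is further along than H8-N8, and at the transition state, H4-C9 is further along than H8-O3.

Along the path the bonds change in one stage.

Back to H8 and H4 once more, this time past the saddle point, with O3 and C9 as the atoms to watch. 50% of the way along the stretch of the path in which the bonds change, the electronic energy at B3LYP-D3(BJ)/def2-SVP in the gas phase lies 5.1 kcal/mol above the complex of the two partners; H8-O3 measures 1.04 Å (bond order 0.64), H4-C9 measures 1.19 Å (0.69), H8-N8 measures 1.46 Å (0.24), B4-H4 measures 1.53 Å (0.25). At 50% of that stretch the path is not yet at its end: the energy there lies 21.2 kcal/mol above the minimum at the product end of the path. The calculation gives a reaction energy of -16.1 kcal/mol between the minima at the two ends of the path, in electronic energy at B3LYP-D3(BJ)/def2-SVP in the gas phase.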